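`COc1ccc([C:8]2=[CH:2][CH2:6][O:1][C:4](=O)[C@H:3]2C)cc1`

I start with the ring as drawn. It has six atoms: C8, C2, C6, O1, C4 and C3. C8 carries a methoxyphenyl group and is double-bonded to C2. C3, its other ring neighbour, carries a methyl group and one hydrogen. C4 is the carbonyl carbon of the ring ester. It is bound to O1, and O1 is bound to the methylene carbon C6.

Now the step: `COc1ccc([C:8]2=[CH:2][CH2:6][O:1][C:4](=O)[C@H:3]2C)cc1>>COc1ccc(/[C:8]([CH:2]=[CH2:6])=[CH:3]\C)cc1.O=[C:4]=[O:1]`.

I read the changes off the two sides. C4 leaves with both its oxygens, so two bonds must break: C3-C4 and C6-O1. O1-C4 rises to a double bond. C3-C8 rises to a double bond, C2-C6 rises to a double bond, and C8-C2 drops to a single bond. On the right, C8 keeps the methoxyphenyl group and C3 keeps the methyl group. The chain C6, C2, C8, C3 is the diene. Carbon dioxide is the second product.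

As drawn, from left to right, this step is a retro-hetero-Diels-Alder loss of carbon dioxide from a 3,6-dihydro-2-pyranone to a diene.

The saddle point and the minima on both sides were optimised at B3LYP-D3(BJ)/def2-SVP. Every other level here is a single point on those geometries. I have three questions. What does each other level do to the barrier? How high is the barrier at each level? What energy separates the two sides? Energies are given in electronic energy at B3LYP-D3(BJ)/def2-SVP in the gas phase, unless something else is named, and a barrier is counted from the reactant at its lowest located minimum.

I take the shifts now, beginning with the pair that shares a functional, one basis set after the other. Going from B3LYP-D3(BJ)/def2-SVP to ωB97X-D/6-311+G(d,p)//B3LYP-D3(BJ)/def2-SVP, in electronic energy in the gas phase, raises the barrier, counted from the reactant at its lowest located minimum, by 3.7 kcal/mol. Next comes the second basis set: going from B3LYP-D3(BJ)/def2-SVP to ωB97X-D/def2-TZVP//B3LYP-D3(BJ)/def2-SVP, in electronic energy in the gas phase, raises the barrier, counted from the reactant at its lowest located minimum, by 5.0 kcal/mol. The third level remains. Going from B3LYP-D3(BJ)/def2-SVP to ωB97M-V/def2-TZVP//B3LYP-D3(BJ)/def2-SVP, in electronic energy in the gas phase, raises the barrier, counted from the reactant at its lowest located minimum, by 5.6 kcal/mol.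

Now the barriers themselves, in the same order. My reference is a barrier in electronic energy above the reactant at its lowest located minimum at B3LYP-D3(BJ)/def2-SVP in the gas phase that comes to 36.6 kcal/mol. I write down a barrier in electronic energy above the reactant at its lowest located minimum at ωB97X-D/6-311+G(d,p)//B3LYP-D3(BJ)/def2-SVP in the gas phase that comes to 40.3 kcal/mol. Next stands a barrier in electronic energy above the reactant at its lowest located minimum at ωB97X-D/def2-TZVP//B3LYP-D3(BJ)/def2-SVP in the gas phase that comes to 41.6 kcal/mol. The third entry is a barrier in electronic energy above the reactant at its lowest located minimum at ωB97M-V/def2-TZVP//B3LYP-D3(BJ)/def2-SVP in the gas phase that comes to 42.2 kcal/mol.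

One question is left. What separates one ring molecule on the left from the two molecules on the right, once they are apart? I begin with a reaction energy in electronic energy between the separate, relaxed molecules of the two sides at B3LYP-D3(BJ)/def2-SVP in the gas phase that comes to 2.5 kcal/mol. Then I note a reaction energy in electronic energy between the separate, relaxed molecules of the two sides at ωB97X-D/6-311+G(d,p)//B3LYP-D3(BJ)/def2-SVP in the gas phase that comes to -0.1 kcal/mol. Beside it stands a reaction energy in electronic energy between the separate, relaxed molecules of the two sides at ωB97X-D/def2-TZVP//B3LYP-D3(BJ)/def2-SVP in the gas phase that comes to -0.6 kcal/mol. The list ends with a reaction energy in electronic energy between the separate, relaxed molecules of the two sides at ωB97M-V/def2-TZVP//B3LYP-D3(BJ)/def2-SVP in the gas phase that comes to 1.3 kcal/mol.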